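`C=CC[N:4]=[N+:7]=[N-:1].C[C:9](C(=O)C(F)(F)F)=[CH2:5]>>C=CC[N:4]1[N:7]=[N:1][CH2:5][C@:9]1(C)C(=O)C(F)(F)F`

`COC[N:4]=[N+:7]=[N-:1].C[C:9](C(=O)C(F)(F)F)=[CH2:5]>>COC[N:4]1[N:7]=[N:1][CH2:5][C@@:9]1(C)C(=O)C(F)(F)F`

Read from left to right, both reactions drawn here are of one class: each is a 1,3-dipolar cycloaddition of an azide to an alkene.

Both reactions share one alkene and one azide chain, and the same atoms carry the same labels in each. The alkene has a terminal methylene carbon, C5, double-bonded to C9, and C9 bears a methyl group and a trifluoroacetyl group. The azide chain runs through three nitrogens, N4, N7 and N1, with the substituent on N4 and N1 at the other end. In the allyl member and the methoxymethyl member alike, two bonds form: N4-C9 and N1-C5. No bond is drawn as breaking. C9-C5 drops to a single bond, and N4-N7 drops to a single bond. The one group that differs is the substituent on N4, an atom that gains a bond in the reaction, so this group stands directly on a reacting atom. The allyl member carries a three-carbon chain with a terminal double bond there. The methoxymethyl member carries a methylene carbon joined to the oxygen of a methoxy group. Each product is a five-membered ring of N4, N7, N1, C5 and C9, with N7 and N1 drawn doubly bonded. In each product C9 carries the methyl and trifluoroacetyl groups, and N4 carries the allyl or methoxymethyl group.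

One set of geometries, from B3LYP-D3(BJ)/def2-SVP, serves both levels; the zero of both barriers is the separated molecules; two barriers that lie 1.0 kcal/mol or less apart count as too close to call; every barrier below is an electronic energy in the gas phase. At B3LYP-D3(BJ)/def2-SVP the calculation gives 8.7 kcal/mol for the allyl member and 9.9 kcal/mol for the methoxymethyl member: the two lie 1.2 kcal/mol apart, and the allyl member has the lower barrier. The allyl member comes to a barrier of 15.4 kcal/mol at B3LYP-D3(BJ)/def2-TZVP, the methoxymethyl member to one of 16.3 kcal/mol; at 0.9 kcal/mol apart the two are too close to call. Between B3LYP-D3(BJ)/def2-SVP and B3LYP-D3(BJ)/def2-TZVP the two barriers move by +6.7 kcal/mol (the allyl member) and +6.4 kcal/mol (the methoxymethyl member); taken as the methoxymethyl member's barrier less the allyl member's, the gap is +1.2 kcal/mol at B3LYP-D3(BJ)/def2-SVP and +0.9 kcal/mol at B3LYP-D3(BJ)/def2-TZVP, a move of 0.3 kcal/mol. With 490 pairs of 505 reactions of this class counted, the sizes of the moves have these medians: 4.1 kcal/mol for a barrier, 0.5 kcal/mol for a gap; for eight of ten gaps the move is 1.0 kcal/mol or less; among the 278 pairs with a called gap at B3LYP-D3(BJ)/def2-SVP the order is the same at B3LYP-D3(BJ)/def2-TZVP for 234, the other way round for none and too close to call for 44; this pair is one of those counted. Turning to a further pair of the class, what the gap is at B3LYP-D3(BJ)/def2-SVP serves as the estimate at B3LYP-D3(BJ)/def2-TZVP, and eight of ten stay within 1.0 kcal/mol of that; against a gap's 0.5 kcal/mol, a barrier's own median move is 4.1 kcal/mol: twice as much or more; none of these numbers says how accurate either level is. Here the gap moves by 0.3 kcal/mol, which is within the allowance of 1.0 kcal/mol; and the order that is called at B3LYP-D3(BJ)/def2-SVP cannot be called at B3LYP-D3(BJ)/def2-TZVP.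

How often such an estimate holds was counted on some computed cases of the class; for further cases it may hold less often.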